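`c1csc([C:6]#[N+:4][O-:3])c1.C[CH:9]=[O:2]`

What is the barrier of this step, and which number does each kind of energy put on the same saddle point?

The bonds change in a ring of five atoms, C6, N4, O3, C9 and O2, in the reaction `c1csc([C:6]#[N+:4][O-:3])c1.C[CH:9]=[O:2]>>C[C@H:9]1[O:3][N:4]=[C:6](c2cccs2)[O:2]1`. The step drawn here, read from left to right, is a 1,3-dipolar cycloaddition of a nitrile oxide to a carbonyl group. C6 carries the thiophene ring and C9 carries the methyl group. Two bonds form, C6-O2 and O3-C9, and they close the ring. O2-C9 drops to a single bond, and C6-N4 is drawn triple on the left and double on the right.

Three questions open up from these structures. How high does the saddle point stand above the two separated molecules? How far does that height move from one kind of energy to the next? Where does the step end?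

Unless the sentence names something else, read every energy as electronic energy at ωB97M-V/def2-TZVP on geometries from B3LYP-D3(BJ)/def2-SVP in the gas phase and every barrier as measured from the separated molecules. The starting figure for the step is an 11.6 kcal/mol barrier above the separated molecules, in electronic energy at ωB97M-V/def2-TZVP//B3LYP-D3(BJ)/def2-SVP in the gas phase. The first correction brings a 12.8 kcal/mol barrier above the separated molecules, in electronic energy with zero-point energy at ωB97M-V/def2-TZVP//B3LYP-D3(BJ)/def2-SVP in the gas phase. The next entry for the same saddle point is a 12.1 kcal/mol barrier above the separated molecules, in enthalpy at ωB97M-V/def2-TZVP//B3LYP-D3(BJ)/def2-SVP in the gas phase. Thermal terms of the full kind then lead to a 23.3 kcal/mol barrier above the separated molecules, in free energy (harmonic, 1 atm) at ωB97M-V/def2-TZVP//B3LYP-D3(BJ)/def2-SVP in the gas phase. The choice of how to treat the low modes comes next, and the calculation arrives at a 24.8 kcal/mol barrier above the separated molecules, in free energy (low modes after Grimme, 1 atm) at ωB97M-V/def2-TZVP//B3LYP-D3(BJ)/def2-SVP in the gas phase.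

One choice remains. The standard state of a free energy for a dissolved species is the reference concentration at which that species is counted, in place of the reference pressure of a gas. With that reference the step has a 21.4 kcal/mol barrier above the separated molecules, in free energy (harmonic, 1 M) at ωB97M-V/def2-TZVP//B3LYP-D3(BJ)/def2-SVP in the gas phase. The other treatment of the low modes, on the same reference, leads to a 22.9 kcal/mol barrier above the separated molecules, in free energy (low modes after Grimme, 1 M) at ωB97M-V/def2-TZVP//B3LYP-D3(BJ)/def2-SVP in the gas phase.

The step ends with a -35.3 kcal/mol reaction energy between the minima at the two ends of the path, in electronic energy at ωB97M-V/def2-TZVP//B3LYP-D3(BJ)/def2-SVP in the gas phase. The path also has a -25.2 kcal/mol reaction energy between the minima at the two ends of the path, in electronic energy at B3LYP-D3(BJ)/def2-SVP in the gas phase.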